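Start with what sits around the reacting atoms in the 4-pyridyl substrate: `CO[C:9](=[CH2:5])[O:3][CH2:6][C:4](c1ccncc1)=[CH2:7]>>CO[C:9]([CH2:5][CH2:7][C:4](c1ccncc1)=[CH2:6])=[O:3]`. C9 carries the methoxy group, O3 and the methylene end C5. O3 is tied through C6 to C4, and C4 carries the methylene end C7 and the pyridine ring. C5-C7 forms and O3-C6 breaks. In the product as drawn, C9-O3 rises to a double bond, C5-C9 drops to a single bond, C6-C4 rises to a double bond and C4-C7 drops to a single bond. The other member is `[CH2:5]=[C:9](OC)[O:3][CH2:6][C:4](=[CH2:7])c1ccccn1`, the 2-pyridyl case. Its ring nitrogen stands right beside the ring carbon bonded to C4, while the 4-pyridyl nitrogen stands opposite that carbon.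

The group that varies stands on C4. C4 is an end of neither C5-C7 nor O3-C6, and it sits next to both C6 and C7.

The forecaster reasoned that the allyl fragment would carry a partial positive charge at the transition state. It reasoned that a pyridyl group would disfavour that charge and that the 4-pyridyl group would do so more strongly. It thought that the 2-pyridyl nitrogen could offer a stabilising contact to C9. The forecaster also pictured that nitrogen meeting O3 unfavourably in the reactant. The forecaster expected the 2-pyridyl member to have the lower barrier, and expected neither effect to make the gap large.

Energies are given in electronic energy at ωB97M-V/def2-TZVP//B3LYP-D3(BJ)/def2-SVP in the gas phase and a barrier is counted from the reactant at its lowest located minimum, unless something else is named. On the order of the two barriers, the blind forecast that the 2-pyridyl member would have the lower barrier holds: the barrier in electronic energy above the reactant at its lowest located minimum at ωB97M-V/def2-TZVP//B3LYP-D3(BJ)/def2-SVP in the gas phase for the 2-pyridyl member, 24.5 kcal/mol, is lower than that for the 4-pyridyl member, 25.9 kcal/mol. The blind forecast of 1.3 kcal/mol for the gap by which the 2-pyridyl member would lie below the other, both barriers taken in electronic energy above the reactant at its lowest located minimum at ωB97M-V/def2-TZVP//B3LYP-D3(BJ)/def2-SVP in the gas phase, came out 0.1 kcal/mol too small, which counts as a hit. From member to member, the barrier in electronic energy above the reactant at its lowest located minimum at ωB97M-V/def2-TZVP//B3LYP-D3(BJ)/def2-SVP in the gas phase of the 2-pyridyl member lies 1.4 kcal/mol below that of the 4-pyridyl member.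

Now the saddle points. By bond order is meant the Wiberg bond order in the IAO basis, at B3LYP-D3(BJ)/def2-SVP. In each member the six atoms C5, C9, O3, C6, C4 and C7 form a ring in the boat shape. The transition state is early in both members.

C7 is the neighbour of C4, and the bond to ask about now is the new one, C5-C7. C5-C7 at the transition state of the 2-pyridyl member, 2.35 Å, is shorter than that bond at the transition state of the 4-pyridyl member, 2.43 Å. Then comes the carbon-oxygen bond that breaks. The optimised structures have 2.43 Å for C5-C7 and 1.80 Å for O3-C6 at the transition state of the 4-pyridyl member, and 2.35 Å for C5-C7 and 1.77 Å for O3-C6 at the transition state of the 2-pyridyl member. The two members are about the same in the O3-C6 distance, the share of its change in bond order that C5-C7 has made and the share of its change in bond order that O3-C6 has made, all at the transition state.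

The step ends at the product, and the reaction energy in electronic energy between the reactant and the product, each at its lowest located minimum at ωB97M-V/def2-TZVP//B3LYP-D3(BJ)/def2-SVP in the gas phase for the 4-pyridyl member, -37.2 kcal/mol, and that for the 2-pyridyl member, -37.3 kcal/mol, are about the same. The barriers can also be read straight from the geometry optimisations: the barrier in electronic energy above the reactant at its lowest located minimum at B3LYP-D3(BJ)/def2-SVP in the gas phase for the 4-pyridyl member, 21.3 kcal/mol, is higher than that for the 2-pyridyl member, 19.0 kcal/mol.

Does the barrier go along with the C5-C7 distance at the transition state?

In this pair the lower barrier in electronic energy above the reactant at its lowest located minimum at ωB97M-V/def2-TZVP//B3LYP-D3(BJ)/def2-SVP in the gas phase goes with the shorter C5-C7 distance at the transition state.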